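How high is the barrier for this step? We put the drawing on the board and read it before we touch any energy: `[RhH2+:4]<-1<-2(<-[P:1](C)(C)CC[P:2]2(C)C)(<-[CH2:6]=[CH:5]1CN1[C@@H](c2ccc3ccccc3c2)c2c(cccc2)CC1)<-[OH]C>>[RhH+:4]<-1(<-[OH]C)(<-[P:1](CC[P:2]1(C)C)(C)C)[C@@H:5](CN1CCc2c([C@@H]1c1ccc3ccccc3c1)cccc2)[CH3:6]`

What happens here is a hydride shift from a cationic rhodium dihydride to the end carbon of a bound alkene. We begin at the metal, where Rh4 holds H4 and a second hydrogen, and the alkene C5-C6 lies side-on against it. C5 carries a methylene group that runs to the ring nitrogen of a tetrahydroisoquinoline, and the ring carbon beside that nitrogen bears a naphthyl group. The origin of both energies and geometries is the neural network potential OrbMol v2. At the start Rh4 bears bis(dimethylphosphino)ethane and methanol. The whole carries a single positive charge, and the counterion was left out. One arrangement of the ligands was computed.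

Now we follow the atoms that move. C6-H4 forms, and Rh4-H4 and Rh4-C6 pass into an agostic contact. In the end drawing C5 sits on Rh4 as an alkyl carbon, and C6 has become a methyl group. Two things stay open on the board. Does the alkene have to swing round before H4 can reach C6? At the start the alkene is already lined up with the bond from Rh4 to H4. And does the new methyl group leave the metal once it forms? The drawing omits it, but at the end H4 and C6 are still held by Rh4, an agostic contact.

We take the shape point by point, starting with the travelling hydrogen. At the outset Rh4-H4 is 1.58 Å, at the top 1.62 Å, at the finish 1.86 Å. Then we turn to the carbon that receives it. Rh4-C6 comes to 2.23 Å at the top, against 2.27 Å at the outset and 2.31 Å at the finish. C6-H4 is 1.18 Å at the finish. The alkene bond and the metal's contact with C5 come next. C5-C6 runs from 1.37 Å through 1.42 Å at the top to 1.50 Å. Rh4-C5 runs from 2.16 Å at the top to 2.06 Å at the finish. We finish the geometry with the two phosphorus atoms. Rh4-P1 runs from 2.37 Å at the outset to 2.32 Å at the top and to 2.23 Å at the finish. At the top Rh4-P2 comes to 2.31 Å; it is 2.25 Å at the outset and 2.37 Å at the finish. The saddle-point length of C6-H4 is left out, as the method fixes it less well.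

OrbMol v2 approximates ωB97M-V/def2-TZVPD, and a small network taught at that level on like steps corrected its electronic energies. That leaves the energies for us to write up. Barriers count from the starting minimum, as gas-phase electronic energy. The hydride shift costs a barrier of 5.2 kcal/mol. One starting conformer stands behind the barrier. End minus start is -0.9 kcal/mol, too little to call one the lower. Zero-point energy is left out of the electronic energies, while a hydrogen moves in this step.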